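`F[Si:3](F)(F)[CH2:2]/[CH:8]=[CH:5]/Cl>>F[Si:3](F)(F)[C@H:5](Cl)[CH:8]=[CH2:2]`

`F[Si:3](F)(F)[CH2:2]/[CH:8]=[CH:5]/c1cccnc1>>F[Si:3](F)(F)[C@@H:5](c1cccnc1)[CH:8]=[CH2:2]`

Taken from left to right as drawn, the one reaction is a 1,3-silyl shift of an allylsilane and so is the other.

A single group separates the two structures: where the chloro member has a chlorine atom on C5, the 3-pyridyl member has a 3-pyridyl ring, bonded to C5 through a ring carbon. On the left-hand side of each reaction stands an allylsilane: Si3, bearing three fluorine atoms, is bonded to the methylene carbon C2, and C2 is joined to C8 of an alkene whose other carbon is C5. C5 carries the changed group and one hydrogen. On the right-hand side stands an isomer in which C5 is a stereocentre, bonded to Si3, C8, the changed group and one hydrogen, and C2 is a terminal methylene carbon. The right-hand side has the Si3-C5 bond, which is absent on the left-hand side, and the Si3-C2 bond is gone; C2-C8 rises to a double bond and C8-C5 drops to a single bond. These bond changes are the same for the two members. On each side the changed group stands directly on C5, an atom whose bonds change: on the left-hand side C5 is an alkene carbon, and on the right-hand side it is the carbon that holds silicon.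

Neither the kind of energy nor the level changes: each number is an electronic reaction energy at B3LYP-D3(BJ)/def2-SVP; lower means further towards the negative; at 1.0 kcal/mol or less apart, two reaction energies are too close to call; one definition serves both members: right-hand side less left-hand side, taken between the reactant and the product, each at its lowest located minimum; the same structures, those optimised in the gas phase, are used in both media.

The reaction energies in the gas phase are 4.7 kcal/mol (the chloro member) and 6.0 kcal/mol (the 3-pyridyl member); the chloro member's reaction energy is the lower of the two, by 1.3 kcal/mol.

In a conductor-like polarizable continuum model of toluene, 5.0 kcal/mol is computed as the reaction energy of the chloro member, 6.5 kcal/mol as that of the 3-pyridyl member; the chloro member's reaction energy is the lower of the two, by 1.5 kcal/mol.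

The 3-pyridyl member's reaction energy less the chloro member's equals the energy of an exchange on paper, in which the 3-pyridyl member's reaction runs forwards and the chloro member's backwards.

On going from the gas phase to the conductor-like model of toluene the reaction energy of the chloro member shifts by +0.3 kcal/mol, the one of the 3-pyridyl member by +0.5 kcal/mol; the difference between the two changes by 0.2 kcal/mol, from +1.3 kcal/mol to +1.5 kcal/mol.

The count for this class covers 241 pairs built from 183 reactions: by size, reaction energies shift by 0.1 kcal/mol in the median and differences change by 0.1 kcal/mol; eight in ten differences change by no more than 0.3 kcal/mol; a lower member is named in the gas phase in 133 pairs; in the conductor-like model of toluene that member stays lower in 127, gives way in none, and the call is too close in 6; this pair was itself counted.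

For a pair of the class that was not counted, no correction is applied: the difference in the gas phase is taken over in the conductor-like model of toluene, and eight times out of ten that misses by 0.3 kcal/mol or less; of the 133 ranked pairs the ranking survives in 127; for a single reaction energy the median shift, 0.1 kcal/mol, is not above the 0.1 kcal/mol by which a difference changes; the counts compare one setting with the other and give no verdict on the continuum model.

In this pair the difference changes by 0.2 kcal/mol, within the rule's 0.3 kcal/mol; and the chloro member keeps the lower reaction energy from the gas phase to the conductor-like model of toluene.

How often such an estimate holds was counted on some computed cases of the class; for further cases it may hold less often.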